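`[n:2]1n(CCCN2CCC(c3cccc(c3)NC(C)=O)CC2)c(=O)c2[c:8]([c:5]1-[c:1]1[cH:9]c(cc(F)[c:7]1[F:4])F)[cH:3]ccc2`
`[F:11][c:10]1ccc[cH:14][c:15]1-[c:16]1[n:17]cnc2[c:12]1[nH:18]c(=O)n2-c1c(cccc1F)F`

The bond C1-C5 of `[n:2]1n(CCCN2CCC(c3cccc(c3)NC(C)=O)CC2)c(=O)c2[c:8]([c:5]1-[c:1]1[cH:9]c(cc(F)[c:7]1[F:4])F)[cH:3]ccc2`, case A, and the bond C16-C15 of `[F:11][c:10]1ccc[cH:14][c:15]1-[c:16]1[n:17]cnc2[c:12]1[nH:18]c(=O)n2-c1c(cccc1F)F`, case B, are the moving parts of two different structures. In each the step is a turn around the bond between two aromatic rings, by way of the flat form. Each axis links a benzene ring carrying fluorine to a carbon of a diazine ring, and that diazine ring is fused to a second ring: the bicycle is a phthalazinone in case A and a purinone in case B. The source of the structures and energies is a neural network potential named OrbMol v2. The atoms beside the axis are read first, for these are the atoms that meet during the turn. Next to the axis of case A, C8 belongs to a fused ring, N2 is bare, C7 bears a fluorine and C9 bears a hydrogen. Around C16-C15 of case B, N17 is bare, C12 belongs to a fused ring, C14 bears a hydrogen and C10 bears a fluorine. Both axes share this pattern of neighbours.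

The difference at the moving part lies one atom beyond the fusion carbon. In case A the ring atom bonded to C8 is a carbon of the fused benzene ring, and it carries H3, which points toward the axis. In case B the ring atom bonded to C12 is a nitrogen of the imidazolone ring, and it carries H18. The benzene ring on the axis of case A carries two further fluorines away from the axis, whereas that of case B carries F11 alone. In the flat form of case A C7 lines up with N2, and C9 with C8. Going through the plane brings C12 of case B past C14 and N17 past C10. On each path the hydrogen edge of the benzene ring thereby meets the hydrogen on the fused side, and the fluorine edge meets the bare nitrogen.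

The phthalazinone nitrogen of case A bears a propyl chain leading to a piperidine and an acetamidophenyl group, and the imidazolone of case B bears a difluorophenyl group on its other nitrogen. These molecules differ in more than the groups next to the axis. Each path starts and ends in a minimum with the two rings turned out of one plane, and the top is the saddle point between these minima. The potential was fitted to ωB97M-V with def2-TZVPD. The energies below belong to these stationary points. Gas-phase electronic energy is meant, measured from the starting minimum. The calculation returns a barrier of 11.5 kcal/mol for case A and a saddle point 5.9 kcal/mol above the start for case B. A single starting conformer stands behind each barrier.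

The end minus the start of case A is 0.3 kcal/mol, too little to call one the lower. The twist of one ring against the other of case A reads 12° at the top, against about 55° at the outset and about 60° at the finish. The torsion angle C7-C1-C5-C8 of case A is -164° at the top. On the edge where C7 of case A faces N2, the closest contact at the top is F4···N2 at 2.52 Å. Where C9 of case A passes C8, H9···H3 closes to 1.66 Å at the top. The axis and the angle at C5 respond as well. C1-C5 of case A goes from 1.49 Å at the outset to 1.50 Å at the top and to 1.49 Å at the finish. At the top the angle C1-C5-N2 of case A comes to 113°; it is 116° at the outset and 116° at the finish. One transition state was located for each molecule, and others may exist.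

The end minus the start of case B is 0.0 kcal/mol, too little to call one the lower. The angle between the two ring planes of case B moves from about 50° through 0° at the top to about 50°. The torsion angle C12-C16-C15-C10 of case B measures 180° at the top. At the top, where C12 of case B meets C14, H18···H14 is down to 1.78 Å. At the top, where N17 of case B meets C10, N17···F11 is down to 2.60 Å. The axis and the angle at C15 respond in turn. C16-C15 of case B goes from 1.48 Å at the outset to 1.49 Å at the top and to 1.48 Å at the finish. At the outset the angle C16-C15-C14 of case B is 120°, at the top 122°, at the finish 120°. The two barriers can now be set side by side. Case A has the higher barrier, 5.6 kcal/mol above that of case B.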